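Start with the drawing and read the groups on its reacting atoms: `CC(=O)N(C)[C:1]1=[CH:8][CH:6]=[CH:7][C@H:4]1[SiH:3](C)C>>CC(=O)N(C)[C@:1]1([SiH:3](C)C)[CH:8]=[CH:6][CH:7]=[CH:4]1`. What sits where? In the reactant, C4 is the saturated ring carbon, and it bears the dimethylsilyl group and a hydrogen. C1 is its neighbour in the five-membered ring, and it bears the amide nitrogen. That nitrogen also carries a methyl group and an acetyl group. C1 is doubly bonded to C8, and C6 is doubly bonded to C7. In the product, silicon and nitrogen both stand on C1. So Si3-C1 forms and Si3-C4 breaks. C1-C8 and C6-C7 drop to single bonds, while C4-C7 and C8-C6 rise to double bonds.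

As drawn, from left to right, this step is a [1,5]-sigmatropic shift of a silyl group around a cyclopentadiene ring.

What barrier would you expect from the structures? The forecaster reasoned that silicon should bridge C1 and C4 easily. It argued that a long and polarizable bond to carbon would allow this. The forecaster expected the substituted carbon C1 to push the barrier slightly above that of a bare silyl walk. It thought the nitrogen donor would help silicon bond there. And the product? The forecaster expected an uphill shift because the nitrogen would lose its conjugation with the diene. It reasoned that the new quaternary centre would add to the cost. It judged that a small stabilization between silicon and nitrogen on one carbon would offset part of this.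

Now the calculation. Energies are given in electronic energy at ωB97M-V/def2-TZVP//B3LYP-D3(BJ)/def2-SVP in the gas phase, unless something else is named, and a barrier is counted from the reactant at its lowest located minimum. How high is the barrier? The saddle point stands at a 15.3 kcal/mol barrier in electronic energy above the reactant at its lowest located minimum at ωB97M-V/def2-TZVP//B3LYP-D3(BJ)/def2-SVP in the gas phase. The blind forecast of 15.0 kcal/mol for the barrier in electronic energy above the reactant at its lowest located minimum at ωB97M-V/def2-TZVP//B3LYP-D3(BJ)/def2-SVP in the gas phase lies 0.3 kcal/mol under the calculated value and counts as a hit.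

But which energy do you mean? Zero-point energy is the energy of vibration that a molecule keeps even at absolute zero. Count it and you have a 15.1 kcal/mol barrier in electronic energy with zero-point energy above the reactant at its lowest located minimum at ωB97M-V/def2-TZVP//B3LYP-D3(BJ)/def2-SVP in the gas phase. For enthalpy, you get a 14.6 kcal/mol barrier in enthalpy above the reactant at its lowest located minimum at ωB97M-V/def2-TZVP//B3LYP-D3(BJ)/def2-SVP in the gas phase. Free energy comes next, with a 16.6 kcal/mol barrier in free energy (harmonic, 1 atm) above the reactant at its lowest located minimum at ωB97M-V/def2-TZVP//B3LYP-D3(BJ)/def2-SVP in the gas phase. Treat the low modes after Grimme and you reach a 15.9 kcal/mol barrier in free energy (low modes after Grimme, 1 atm) above the reactant at its lowest located minimum at ωB97M-V/def2-TZVP//B3LYP-D3(BJ)/def2-SVP in the gas phase. Now change the standard state, and the harmonic treatment shows a 16.6 kcal/mol barrier in free energy (harmonic, 1 M) above the reactant at its lowest located minimum at ωB97M-V/def2-TZVP//B3LYP-D3(BJ)/def2-SVP in the gas phase. The Grimme treatment then shows a 15.9 kcal/mol barrier in free energy (low modes after Grimme, 1 M) above the reactant at its lowest located minimum at ωB97M-V/def2-TZVP//B3LYP-D3(BJ)/def2-SVP in the gas phase.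

What do other levels of theory give? With the saddle point and the minima on both sides kept as optimised at B3LYP-D3(BJ)/def2-SVP, the barrier in electronic energy above the reactant at its lowest located minimum in the gas phase comes to 17.1 kcal/mol at B3LYP-D3(BJ)/def2-SVP, 15.1 kcal/mol at M06-2X/def2-TZVP, 18.1 kcal/mol at ωB97X-D/6-311+G(d,p), 17.7 kcal/mol at ωB97X-D/def2-SVP and 15.3 kcal/mol at ωB97M-V/def2-TZVP. Take two of them against the level of the geometries. In electronic energy in the gas phase, the change from B3LYP-D3(BJ)/def2-SVP to M06-2X/def2-TZVP//B3LYP-D3(BJ)/def2-SVP lowers the barrier, counted from the reactant at its lowest located minimum, by 2.0 kcal/mol. In electronic energy in the gas phase, the change from B3LYP-D3(BJ)/def2-SVP to ωB97X-D/def2-SVP//B3LYP-D3(BJ)/def2-SVP moves the barrier, counted from the reactant at its lowest located minimum, by 0.6 kcal/mol, which counts as about the same.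

Where does the step lead? The path ends with a reaction energy of 7.3 kcal/mol in electronic energy between the minima at the two ends of the path at ωB97M-V/def2-TZVP//B3LYP-D3(BJ)/def2-SVP in the gas phase. The calculation also has a reaction energy of 8.8 kcal/mol in electronic energy between the minima at the two ends of the path at B3LYP-D3(BJ)/def2-SVP in the gas phase. Next stands a reaction energy of 5.9 kcal/mol in electronic energy between the separate, relaxed molecules of the two sides at ωB97M-V/def2-TZVP//B3LYP-D3(BJ)/def2-SVP in the gas phase. The blind forecast of 4.0 kcal/mol for the reaction energy in electronic energy between the separate, relaxed molecules of the two sides at ωB97M-V/def2-TZVP//B3LYP-D3(BJ)/def2-SVP in the gas phase lies 1.9 kcal/mol under the calculated value and counts as a hit.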